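Exam question: for the step `C1C[CH:3]=[CH:2][CH:8]=[CH:5]C1.CC(=O)[C:1]#[CH:4]>>CC(=O)[C:1]1=[CH:4][C@@H:3]2CCC[C@H:5]1[CH:8]=[CH:2]2`, what barrier and what reaction energy does each level of theory give on the same optimised structures?

C3 and C5, the ends of the diene unit in `[CH:2]1=[CH:3]CCC[CH:5]=[CH:8]1`, each carry one member of the chain of three methylene groups that closes the seven-membered ring, while C2 and C8 between them carry hydrogen alone. In `[CH:4]#[C:1]C(C)=O` the acetyl group sits on C1, and C4 at the other end of the triple bond carries a hydrogen. Two bonds must form: C3-C4 and C5-C1. As drawn, C3-C2 drops to a single bond, C8-C5 drops to a single bond, C2-C8 rises to a double bond, and C4-C1 goes from triple to double, with the acetyl group still on C1.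

The step drawn here, read from left to right, is a Diels-Alder reaction with an alkyne as the dienophile. Turning an acyl group about its bond to the alkyne carbon can give more than one saddle point, and only one of them is given here, so its barrier is not shown to be the lowest; in a check of twelve reactions of ester and ketone alkynes (b3lyp-d3bj with def2-svp, three starts each, one group turned) two or three were found, the next about as high as the lowest on ten.

At the saddle point the reacting atoms form a ring of six atoms. The saddle point and the minima on both sides were optimised at B3LYP-D3(BJ)/def2-SVP, and every other level is a single point on those structures. How high is the barrier at the level of the optimisation? What does each other level give, and how large is the shift in each case?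

The setting, unless another is named: electronic energy, B3LYP-D3(BJ)/def2-SVP, the gas phase, with a barrier measured from the separated molecules. The climb from the two molecules to the saddle point presents a barrier that comes to 12.0 kcal/mol in electronic energy above the separated molecules at B3LYP-D3(BJ)/def2-SVP in the gas phase. The step as a whole comes with a -61.0 kcal/mol reaction energy in electronic energy between the separate, relaxed molecules of the two sides at B3LYP-D3(BJ)/def2-SVP in the gas phase.

Keeping the basis set, the next single point yields a barrier that comes to 22.1 kcal/mol in electronic energy above the separated molecules at B3LYP/def2-SVP//B3LYP-D3(BJ)/def2-SVP in the gas phase. The same single point brings a -51.2 kcal/mol reaction energy in electronic energy between the separate, relaxed molecules of the two sides at B3LYP/def2-SVP//B3LYP-D3(BJ)/def2-SVP in the gas phase. Going from B3LYP-D3(BJ)/def2-SVP to B3LYP/def2-SVP//B3LYP-D3(BJ)/def2-SVP, in electronic energy in the gas phase, raises the barrier, counted from the separated molecules, by 10.1 kcal/mol.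

A change of basis set comes next, and the calculation arrives at a barrier that comes to 20.7 kcal/mol in electronic energy above the separated molecules at B3LYP/6-31G(d)//B3LYP-D3(BJ)/def2-SVP in the gas phase. For the whole step this level has a -51.8 kcal/mol reaction energy in electronic energy between the separate, relaxed molecules of the two sides at B3LYP/6-31G(d)//B3LYP-D3(BJ)/def2-SVP in the gas phase. Going from B3LYP-D3(BJ)/def2-SVP to B3LYP/6-31G(d)//B3LYP-D3(BJ)/def2-SVP, in electronic energy in the gas phase, raises the barrier, counted from the separated molecules, by 8.7 kcal/mol.

Now another functional on the basis set of the optimisation, which delivers a barrier that comes to 10.2 kcal/mol in electronic energy above the separated molecules at PBE0-D3(BJ)/def2-SVP//B3LYP-D3(BJ)/def2-SVP in the gas phase. Its figure for the whole step is a -71.0 kcal/mol reaction energy in electronic energy between the separate, relaxed molecules of the two sides at PBE0-D3(BJ)/def2-SVP//B3LYP-D3(BJ)/def2-SVP in the gas phase. Going from B3LYP-D3(BJ)/def2-SVP to PBE0-D3(BJ)/def2-SVP//B3LYP-D3(BJ)/def2-SVP, in electronic energy in the gas phase, lowers the barrier, counted from the separated molecules, by 1.8 kcal/mol.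

The last level brings both another functional and another basis set, and it yields a barrier that comes to 19.0 kcal/mol in electronic energy above the separated molecules at ωB97X-D/6-311+G(d,p)//B3LYP-D3(BJ)/def2-SVP in the gas phase. For the whole step it has a -60.5 kcal/mol reaction energy in electronic energy between the separate, relaxed molecules of the two sides at ωB97X-D/6-311+G(d,p)//B3LYP-D3(BJ)/def2-SVP in the gas phase. Going from B3LYP-D3(BJ)/def2-SVP to ωB97X-D/6-311+G(d,p)//B3LYP-D3(BJ)/def2-SVP, in electronic energy in the gas phase, raises the barrier, counted from the separated molecules, by 7.0 kcal/mol.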